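`O=[N+]([O-])/[CH:1]=[CH:4]/[CH2:8][Si:2](F)(F)F`

At the reactant end of the path lies a chain of three carbons, C1, C4 and C8. C1 carries the nitro group and one hydrogen, and it is joined by a double bond to C4. C4 carries one hydrogen and is bonded to the methylene carbon C8. C8 in turn holds Si2, the silicon atom with its three fluorine atoms. The double bond is drawn with the nitro group and C8 on opposite sides. The reaction as drawn is `O=[N+]([O-])/[CH:1]=[CH:4]/[CH2:8][Si:2](F)(F)F>>O=[N+]([O-])[C@@H:1]([CH:4]=[CH2:8])[Si:2](F)(F)F`.

The step drawn here, read from left to right, is a 1,3-silyl shift of an allylsilane. On the right of the arrow, Si2 is bonded to C1, which carries the nitro group and its hydrogen as well. C4 and C8 form a vinyl group on C1, with C8 as its methylene end, and C1 is a stereocentre as drawn, bonded to four different groups.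

Here by bond order is meant the Wiberg bond order in the IAO basis. Read off the drawing, Si2-C1 forms and Si2-C8 breaks, C8-C4 rises to a double bond and C4-C1 drops to a single bond. The silicon atom takes its three fluorine atoms with it from one end of the chain to the other.

Following the path means watching the energy beside the two bonds at silicon. The level is B3LYP-D3(BJ)/def2-SVP in the gas phase, the energies are given in electronic energy and a barrier is counted from the minimum at the reactant end of the path, unless something else is named. Where do Si2-C1 and Si2-C8 stand on the climb? At 25% of the stretch of the path in which the bonds change, the electronic energy at B3LYP-D3(BJ)/def2-SVP in the gas phase is 34.8 kcal/mol above the minimum at the reactant end of the path, with Si2-C1 at 2.52 Å (bond order 0.11), Si2-C8 at 1.96 Å (0.62).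

The top of the climb comes next. Where does the transition state lie? The transition state comes at 51% of the stretch of the path in which the bonds change. The bonds Si2-C1 and Si2-C8 give a second measure. The two forming and breaking bonds have made 51% of their change in bond order at the transition state, on average: by that measure (under 40% early, over 60% late) it is central; where it lies on the way, in per cent of the stretch, is another measure. As for the profile, the path has a single stage.

How high is the barrier that Si2 has to cross on its way from C8 to C1? The climb comes out as a barrier of 45.5 kcal/mol in electronic energy above the minimum at the reactant end of the path at B3LYP-D3(BJ)/def2-SVP in the gas phase. Beside it stands a barrier of 45.6 kcal/mol in electronic energy above the minimum at the reactant end of the path at ωB97M-V/def2-TZVP//B3LYP-D3(BJ)/def2-SVP in the gas phase.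

Beyond the transition state, where do Si2-C1 and Si2-C8 stand? At 98% of the stretch of the path in which the bonds change, the electronic energy at B3LYP-D3(BJ)/def2-SVP in the gas phase is 25.8 kcal/mol above the minimum at the reactant end of the path, with Si2-C1 at 1.90 Å (bond order 0.72), Si2-C8 at 2.76 Å (0.06). From the point at 98% of that stretch the energy has 19.5 kcal/mol yet to fall to the minimum at the product end of the path. The step has a reaction energy that comes to 6.3 kcal/mol in electronic energy between the minima at the two ends of the path at B3LYP-D3(BJ)/def2-SVP in the gas phase.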